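I start with what is drawn. The first molecule is `Br[c:4]1o[cH:1][cH:8][cH:3]1`, a five-membered ring with one oxygen. C4 carries a bromine and is bonded to the ring oxygen. C1 is bonded to the same oxygen and carries a hydrogen. C3 and C8 lie between them, each with a hydrogen. The second molecule is `O=C[C:6](Br)=[CH2:7]`. C6 carries a bromine and the aldehyde group. C7 is a plain methylene end.

Now the product, `O=C[C@@:6]1(Br)[C@@H:1]2O[C@@:4](Br)([CH:3]=[CH:8]2)[CH2:7]1`. I go through the bonds one at a time. C4-C7 forms. C1-C6 forms. C7-C6 drops to a single bond. C4-C3 drops to a single bond, and C8-C1 drops to a single bond. C3-C8 rises to a double bond. The ring oxygen stays bonded to both C1 and C4, so it ends up as a bridge. Both bromines stay where they were.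

At the saddle point the reacting atoms form a ring of six atoms. The calculation has it as endo, with the aldehyde partner s-cis. The geometries were optimised at B3LYP-D3(BJ)/def2-SVP in the gas phase. Every other level is a single point on these geometries.

What do I want to know? How high is the barrier at the geometry's own level? What does each of the other levels make of the same structures? How many kilocalories separate one answer from another?

I fix the convention before any number: energies are given in electronic energy at B3LYP-D3(BJ)/def2-SVP in the gas phase, unless something else is named, and a barrier is counted from the separated molecules.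

The barriers come next, one level after another. For this step, on the geometries optimised at B3LYP-D3(BJ)/def2-SVP, the saddle point's and those of the minima on both sides, the barrier in electronic energy above the separated molecules in the gas phase comes to 11.8 kcal/mol at B3LYP-D3(BJ)/def2-SVP, 20.8 kcal/mol at B3LYP/6-31G(d), 21.9 kcal/mol at B3LYP/def2-SVP, 13.9 kcal/mol at M06-2X/6-31G(d) and 17.7 kcal/mol at M06-2X/def2-TZVP.

Now the reaction energies. I take the geometry's own level and get a reaction energy in electronic energy between the separate, relaxed molecules of the two sides at B3LYP-D3(BJ)/def2-SVP in the gas phase that comes to -11.2 kcal/mol. The next level yields a reaction energy in electronic energy between the separate, relaxed molecules of the two sides at B3LYP/6-31G(d)//B3LYP-D3(BJ)/def2-SVP in the gas phase that comes to -4.0 kcal/mol. Then I note a reaction energy in electronic energy between the separate, relaxed molecules of the two sides at B3LYP/def2-SVP//B3LYP-D3(BJ)/def2-SVP in the gas phase that comes to -1.5 kcal/mol. Turning to the other family of levels, I find a reaction energy in electronic energy between the separate, relaxed molecules of the two sides at M06-2X/6-31G(d)//B3LYP-D3(BJ)/def2-SVP in the gas phase that comes to -17.1 kcal/mol. The final entry is a reaction energy in electronic energy between the separate, relaxed molecules of the two sides at M06-2X/def2-TZVP//B3LYP-D3(BJ)/def2-SVP in the gas phase that comes to -11.5 kcal/mol.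

Now the shifts of the barrier against the geometry's own level, in the same order. Going from B3LYP-D3(BJ)/def2-SVP to B3LYP/6-31G(d)//B3LYP-D3(BJ)/def2-SVP, in electronic energy in the gas phase, raises the barrier, counted from the separated molecules, by 9.0 kcal/mol. Going from B3LYP-D3(BJ)/def2-SVP to M06-2X/6-31G(d)//B3LYP-D3(BJ)/def2-SVP, in electronic energy in the gas phase, raises the barrier, counted from the separated molecules, by 2.1 kcal/mol. Going from B3LYP-D3(BJ)/def2-SVP to M06-2X/def2-TZVP//B3LYP-D3(BJ)/def2-SVP, in electronic energy in the gas phase, raises the barrier, counted from the separated molecules, by 5.9 kcal/mol.

One item is left, the dispersion term. At B3LYP-D3(BJ)/def2-SVP, in electronic energy, the D3(BJ) dispersion term lowers the barrier, counted from the separated molecules, by 10.1 kcal/mol.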